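The bond to be broken in `N#C[C@H:6]1[C:5](=O)[CH:8]=[C:1]1c1ccccn1>>N#C/[CH:6]=[C:1](\c1ccccn1)[CH:8]=[C:5]=O` is C5-C6, while C1-C6 rises to a double bond and C5-C8 rises to a double bond, each between atoms already joined. As drawn, from left to right, this step is an electrocyclic ring opening of a cyclobutenone to a vinylketene. The molecule on the left has a four-membered carbon ring made of C1, C5, C6 and C8. C5 is the ketone carbon of that ring, and C8 and C1 share the ring's double bond. C8 carries one hydrogen. C1 carries a pyridine ring, joined through the carbon next to the ring nitrogen. C6 is a stereocentre with one hydrogen and a cyano group, bonded to both C1 and C5. The molecule on the right is an open chain. C8-C1 drops to a single bond, and the chain of C6, C1, C8 and C5 has one double bond at each end. C5 is the middle carbon of the ketene unit, with double bonds to C8 and to oxygen. C6 is an alkene carbon with its stereocentre gone, and the cyano group is drawn cis to the pyridine ring across C1-C6. All energies are electronic energies in the gas phase; only the level of the energy changes: the geometries are those of B3LYP-D3(BJ)/def2-SVP; each reaction energy is taken between the minima at the two ends of the path. From B3LYP-D3(BJ)/def2-SVP to ωB97M-V/def2-TZVP this step's reaction energy goes from -7.2 kcal/mol to -2.3 kcal/mol: a shift of +4.9 kcal/mol. In this class, with 127 steps counted, the shift has its median at +3.3 kcal/mol; +1.9 kcal/mol to +5.0 kcal/mol holds eight of ten; among those counted, this step lies inside that span. For a further step of this class, its reaction energy at B3LYP-D3(BJ)/def2-SVP plus 3.3 kcal/mol stands for the one at ωB97M-V/def2-TZVP, give or take 1.7 kcal/mol, as far as that span reaches from the median; the margin tells how well the one level can stand in for the other in this class, not how accurate either is. On this step: -7.2 kcal/mol plus 3.3 kcal/mol gives -3.9 kcal/mol; the value computed at ωB97M-V/def2-TZVP is -2.3 kcal/mol; 1.6 kcal/mol apart, inside the margin.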